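Reading `CC(=O)[N:8]=[S@@:9](c1ccccc1F)[CH2:5][C:2](C)=[CH2:6]>>CC(=O)[N:8]([CH2:6][C:2](C)=[CH2:5])[S:9]c1ccccc1F`, the bond to make is C6-N8 and the bond to break is C5-S9. As drawn, from left to right, this step is a [2,3] rearrangement of an allyl sulfilimine to an N-allyl sulfenamide. The reactant has a sulfur, S9, carrying three groups: a nitrogen, N8, through a drawn double bond; a phenyl ring with a fluorine on the ring carbon next to the one bonded to sulfur; and a methylene carbon, C5. Its drawing marks a defined configuration at S9, and the product's drawing marks none at that atom. N8 carries an acetyl group, with the carbonyl carbon bonded directly to it. C5 is bonded to C2, which carries a methyl group and a drawn double bond to the end methylene, C6. In the reactant the chain N8, S9, C5, C2, C6 runs through five atoms, and the new bond joins its two ends. The bond that breaks lies between the second and third atoms of that chain. On the product side, C2-C5 rises to a double bond and C6-C2 drops to a single bond. C5 is now the end methylene, and C6 is a methylene on nitrogen. The sulfur-nitrogen bond is drawn double in the reactant and single in the product, where N8 has three neighbours: the acetyl carbon, the sulfur and C6. S9 there has two neighbours, N8 and the fluorinated ring. Every barrier here is an electronic energy at B3LYP-D3(BJ)/def2-SVP; each barrier stands above the reactant at its lowest located minimum; nothing was optimised in a solvent model: the gas-phase geometries are kept, and the energy in such a model is computed on them as they are. The barrier of this step is 14.0 kcal/mol in a conductor-like polarizable continuum model of acetonitrile, 13.3 kcal/mol in the SMD (solvation model based on density) continuum model of acetonitrile: the change of model shifts the barrier by -0.7 kcal/mol. With 43 steps of this class counted, this change of model moves the barrier by -0.7 kcal/mol in the median; -0.8 kcal/mol to -0.4 kcal/mol covers eight of ten steps; this step, itself counted, lies within that span. With a further step of the class in view, its barrier in the conductor-like model of acetonitrile less 0.7 kcal/mol stands for the one in the SMD model of acetonitrile, the margin being 0.3 kcal/mol, the farthest that the span runs from its median; the margin is on the shift alone, not on how true either model is. For the step at hand, 14.0 kcal/mol less 0.7 kcal/mol gives 13.3 kcal/mol, the very value computed in the SMD model of acetonitrile, to the tenth; with nothing taken off the gap would be 0.7 kcal/mol. On the same geometries the more reliable ωB97M-V/def2-TZVP puts this step's gas-phase barrier 10.0 kcal/mol higher than B3LYP-D3(BJ)/def2-SVP does.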